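Bonds made and broken in `CO[CH2:3][C@@H:6](C)[O:8][CH:11]=[O:7]>>CO/[CH:3]=[CH:6]\C.[O:8]=[CH:11][OH:7]`: H3-O7 forms, H3-C3 breaks, C6-O8 breaks. In the same step C3-C6 rises to a double bond, O8-C11 rises to a double bond and C11-O7 drops to a single bond.

Reading the ester `CO[CH2:3][C@@H:6](C)[O:8][CH:11]=[O:7]` atom by atom: C6 holds O8 of the ester group, a methyl group and the methylene carbon C3. C3 carries the methoxy group. C11 joins O8 to the carbonyl oxygen O7, and O7 is the atom that picks up a hydrogen. C6 has two carbon neighbours with hydrogens on them, and that is where the road forks.

The other branch is `COC[C@H:6]([CH3:5])[O:8][CH:11]=[O:7]>>COC[CH:6]=[CH2:5].[O:8]=[CH:11][OH:7]`. This drawing shows the mirror image of the ester above, but either enantiomer can take either branch. Here the methyl carbon is labelled C5 and the hydrogen that leaves it is called H5: H5-O7 forms, H5-C5 breaks, C6-O8 breaks, C5-C6 rises to a double bond, O8-C11 rises to a double bond and C11-O7 drops to a single bond. The alkene from this branch is `C=CCOC`.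

The methylene branch splits again, with an identical list of bonds, and the alkene geometry separates the two: the Z-alkene methylene hydrogen path ends in `C/C=C\OC`, the E-alkene methylene hydrogen path in `C/C=C/OC`. All three paths also give formic acid, `O=CO`.

Each transition state has a ring of six reacting atoms. On the methylene paths these are H3, C3, C6, O8, C11 and O7, with the methoxy group hanging on a ring member. On the methyl path they are H5, C5, C6, O8, C11 and O7, and the carbon with the methoxy group stays outside the ring.

Open questions for later me. How far have the bonds come at each transition state? How high is each barrier? Does the alkene geometry leave any mark on the barrier? Which changing bond has moved furthest?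

By bond order is meant the Wiberg bond order in the IAO basis, by charge the IAO charge, at B3LYP-D3(BJ)/def2-SVP.

Take the Z-alkene methylene hydrogen path. Here the three forming and breaking bonds have made 52% of their change in bond order on average at the transition state of the Z-alkene methylene hydrogen path, and the structure shows a synchronicity of 0.83 at the transition state of the Z-alkene methylene hydrogen path. The charges there are 0.25 e on H3 at the transition state of the Z-alkene methylene hydrogen path, -0.10 e on C3 and -0.49 e on O8.

Now the same atoms, heading for the E-alkene. In the calculation, the three forming and breaking bonds have made 52% of their change in bond order on average at the transition state of the E-alkene methylene hydrogen path, and the optimised structure has a synchronicity of 0.84 at the transition state of the E-alkene methylene hydrogen path. Its charges are 0.25 e on H3 at the transition state of the E-alkene methylene hydrogen path, -0.09 e on C3 and -0.49 e on O8.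

Then the methyl branch, with H5 travelling from C5 to O7. As drawn, C5 carries three hydrogens and no oxygen, while C3 carries the methoxy oxygen. On this branch the three forming and breaking bonds have made 53% of their change in bond order on average at the transition state of the methyl hydrogen path, along with a synchronicity of 0.85 at the transition state of the methyl hydrogen path. The charges read 0.27 e on H5 at the transition state of the methyl hydrogen path, -0.45 e on C5 and -0.50 e on O8.

Time for the heights. Energies are given in electronic energy at ωB97M-V/def2-TZVP//B3LYP-D3(BJ)/def2-SVP in the gas phase, unless something else is named, and a barrier is counted from the reactant at its lowest located minimum. In the calculation, in rising order of the barrier in electronic energy above the reactant at its lowest located minimum at ωB97M-V/def2-TZVP//B3LYP-D3(BJ)/def2-SVP in the gas phase: the methyl hydrogen path, 49.7 kcal/mol; the E-alkene methylene hydrogen path, 51.6 kcal/mol, and the Z-alkene methylene hydrogen path, 51.7 kcal/mol, about the same.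

The verdict between two of the branches: the methyl hydrogen path is favoured over the E-alkene methylene hydrogen path, of the paths computed. Set side by side, the barrier in electronic energy above the reactant at its lowest located minimum at ωB97M-V/def2-TZVP//B3LYP-D3(BJ)/def2-SVP in the gas phase of the methyl hydrogen path lies 1.9 kcal/mol below that of the E-alkene methylene hydrogen path. For the remaining pair, the barrier in electronic energy above the reactant at its lowest located minimum at ωB97M-V/def2-TZVP//B3LYP-D3(BJ)/def2-SVP in the gas phase of the Z-alkene methylene hydrogen path lies 2.0 kcal/mol above that of the methyl hydrogen path.

What about the product sides? Computed for those, in rising order of the reaction energy in electronic energy between the separate, relaxed molecules of the two sides at ωB97M-V/def2-TZVP//B3LYP-D3(BJ)/def2-SVP in the gas phase: the E-alkene methylene hydrogen path, 14.7 kcal/mol; the Z-alkene methylene hydrogen path, 16.0 kcal/mol; the methyl hydrogen path, 21.1 kcal/mol.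

Where on the path do the three saddle points stand? The transition state is central in all three paths.

Last question, one path at a time: how do the changing bonds compare? At the transition state of the Z-alkene methylene hydrogen path, C6-O8 is further along than H3-O7, and at the transition state of the Z-alkene methylene hydrogen path, C6-O8 is further along than H3-C3. At the transition state of the E-alkene methylene hydrogen path, H3-O7 is less advanced than C6-O8, and at the transition state of the E-alkene methylene hydrogen path, C6-O8 is further along than H3-C3. At the transition state of the methyl hydrogen path, H5-O7 is less advanced than C6-O8.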